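`COC[C@@H:7](C(=O)OC)[CH2:1][O:4][CH:8]=[O:5]`

Notes on this step, for later. As drawn, C7 carries four things: a methoxymethyl group, a methyl ester group, the hydrogen H7 and the methylene carbon C1. C1 is bonded to O4, and O4 belongs to a formate ester, with C8 as its formyl carbon and O5 as its carbonyl oxygen. So C1 is a primary carbon, and O5 is the oxygen that ends up holding the former H7. The reaction as drawn: `COC[C@@H:7](C(=O)OC)[CH2:1][O:4][CH:8]=[O:5]>>COC[C:7](C(=O)OC)=[CH2:1].[O:4]=[CH:8][OH:5]`.

The step drawn here, read from left to right, is an ester pyrolysis (syn elimination of an acid from a carboxylic or carbonic ester).

One bond forms and two break: H7-O5 forms, while H7-C7 and C1-O4 break. C7-C1 rises to a double bond in the alkene. In formic acid, O4-C8 rises to a double bond and C8-O5 drops to a single bond. The reacting atoms form a ring of six atoms at the transition state.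

From the structures one would expect H7 to be somewhat acidic, with the ester group on C7 beside it. The forecaster reasoned that C7 would take on partial negative character as H7 moved toward O5, and that the ester group would stabilise this. The forecaster expected that effect to lower the barrier relative to a plain alkyl formate. With so acidic a hydrogen, H7-C7 should change earlier and C1-O4 should lag. The forecaster assumed no cation stabilisation at primary C1, so the step should run as a single concerted stage. The transition state should be roughly central.

Now the path. Here the level is B3LYP-D3(BJ)/def2-SVP in the gas phase, energies are told in electronic energy and a barrier is measured from the minimum at the reactant end of the path, save where something else is named. Bond orders are Wiberg bond orders in the IAO basis.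

Following H7 and C1-O4 along the path, the point at 24% of the stretch of the path in which the bonds change has an electronic energy at B3LYP-D3(BJ)/def2-SVP in the gas phase of 14.4 kcal/mol above the minimum at the reactant end of the path, with 1.71 Å for H7-O5 (bond order 0.07), 1.10 Å for H7-C7 (0.80), 1.47 Å for C1-O4 (0.90).

Where does the transition state lie? The transition state lies at 56% of the stretch of the path in which the bonds change. On its position, the blind forecast that the transition state would be central holds: judged by how far the bond changes have come at the transition state, 56% on average (under 40% early, over 60% late), the transition state is central; the per cent of the stretch says where it lies on the way, which is another measure.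

How high does the path go? The calculation gives a 43.9 kcal/mol barrier above the minimum at the reactant end of the path, in electronic energy at ωB97M-V/def2-TZVP//B3LYP-D3(BJ)/def2-SVP in the gas phase. The path's own figure is a 39.9 kcal/mol barrier above the minimum at the reactant end of the path, in electronic energy at B3LYP-D3(BJ)/def2-SVP in the gas phase. The blind forecast of 43.0 kcal/mol for the barrier in electronic energy above the minimum at the reactant end of the path at B3LYP-D3(BJ)/def2-SVP in the gas phase proved 3.1 kcal/mol too high.

Do H7-C7 and C1-O4 change one after the other? The blind forecast that H7-C7 would change before C1-O4 along the path has the numbers leaning in its favour: they put H7-C7 ahead, though not by enough on every measure for a firm call. H7-C7 has made half of its change by 52% of the stretch of the path in which the bonds change, and C1-O4 has made half of its change by 58% of that stretch. For the new bond, H7-O5 has made half of its change by 54% of that stretch.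

The blind forecast that the path would run in one stage holds: the path has a single stage.

Now H7 and C1-O4 again: the point at 76% of the stretch of the path in which the bonds change has an electronic energy at B3LYP-D3(BJ)/def2-SVP in the gas phase of 31.0 kcal/mol above the minimum at the reactant end of the path, with 1.00 Å for H7-O5 (bond order 0.73), 1.77 Å for H7-C7 (0.09), 2.04 Å for C1-O4 (0.19).

At 76% of that stretch the path is not yet at its end: the energy there lies 21.3 kcal/mol above the minimum at the product end of the path.

The step comes with a reaction energy that comes to 9.7 kcal/mol between the minima at the two ends of the path, in electronic energy at B3LYP-D3(BJ)/def2-SVP in the gas phase.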